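`[H]/N=[C:5](\C)[CH:9](C(=C)O)/[C-:4]=[O+:3]/[H]`

C4-C5 forms and C5-C9 breaks in the step `[H]/N=[C:5](\C)[CH:9](C(=C)O)/[C-:4]=[O+:3]/[H]>>[H]/N=[C:5](C)/[C:4]([OH:3])=[CH:9]\C(=C)O`. The steps classed with this one are steps that start from one molecule, taken from a public data set and computed anew; they share one pattern of bonds with it: a carbon-carbon bond forms, a carbon-carbon bond breaks, a carbon-carbon single bond becomes a double bond and a carbon-oxygen double bond becomes a single bond. For the class it counts which bonds change and which of them share an atom, nothing else in the molecule; no member has more than 10 non-hydrogen atoms.

The reactant is an open chain with C9 at its centre, a carbon that bears one hydrogen and three carbon neighbours. One neighbour is C5, an imine carbon that carries a methyl group and a double bond to a nitrogen with one hydrogen. Another is a vinyl carbon that carries a hydroxyl group and a methylene end. The third is C4, which has two bonded partners, C9 and O3. C4 is drawn with a formal negative charge; O3, double-bonded to it, is drawn with a formal positive charge and one hydrogen. The imine unit with its methyl group passes from C9 to C4. At the saddle point C4, C5 and C9 make up the three-membered ring of the reacting atoms, and O3 lies outside it. C4-O3 drops to a single bond and C4-C9 rises to a double bond. The product carries no formal charges: C4 now bears a hydroxyl group, C5 and a double bond to C9, while C9 bears one hydrogen and the vinyl carbon.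

The two barriers told here count from the minimum at the reactant end of the path; in this class one molecule passes through the saddle point; all at B3LYP-D3(BJ)/def2-SVP in the gas phase, the geometries and harmonic frequencies too. The energy that vibrations keep at absolute zero, the zero-point energy, differs between starting point and saddle point: that difference is added to the electronic barrier. This step's barrier is 23.0 kcal/mol in electronic energy and 21.6 kcal/mol with zero-point energy: a correction of -1.4 kcal/mol. Four in five of 46 counted steps of the class show a correction from -1.9 kcal/mol to -0.7 kcal/mol, median -1.1 kcal/mol; this step's correction lies inside that range. The rule to carry over: electronic barrier less 1.1 kcal/mol gives the barrier with zero-point energy, within 0.8 kcal/mol for at least four in five counted steps. Checked on this step itself: 21.9 kcal/mol from the rule, 21.6 kcal/mol from the calculation, a distance of 0.3 kcal/mol, inside the margin.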